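The question is how high the barrier of this step comes out at each of five levels of theory, and how far each level lies from the level of the optimisation.

Drawn as `NC(=O)[CH:6]=[CH2:2].C1CC1[C:4](=[O:8])[O:7][OH:1]>>NC(=O)[C@@H:6]1[CH2:2][O:1]1.C1CC1[C:4]([OH:8])=[O:7]`, the step has an amide group on C6, while C2 is a bare methylene end, and these two carbons share the double bond. In the other molecule O1 carries H1 and is bonded to O7; O7 sits on C4, and C4 also bears the carbonyl oxygen O8 and a three-membered carbon ring. The step drawn here, read from left to right, is an epoxidation of an alkene by a peracid (the Prilezhaev reaction).

Reading across the arrow, C2-O1 and C6-O1 form and O1-O7 breaks. The product `NC(=O)[C@@H:6]1[CH2:2][O:1]1` has a three-membered ring of C2, C6 and O1. C2-C6 drops to a single bond. O1-H1 breaks and H1-O8 forms in the same step. O7-C4 rises to a double bond and C4-O8 drops to a single bond, which leaves the acid `O=C(O)C1CC1`.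

The saddle point, which has the amide carbonyl group s-trans to the reacting C2-C6 double bond, and the minima on both sides were optimised at B3LYP-D3(BJ)/def2-SVP, and every other level is a single point on those structures. What barrier does the level of the optimisation give? What do the single points give? And what reaction energy belongs to each level?

For the energies, unless something else is named, barriers are counted from the separated molecules and given in electronic energy, in the gas phase, at B3LYP-D3(BJ)/def2-SVP. The optimisation itself yields a 13.7 kcal/mol barrier at B3LYP-D3(BJ)/def2-SVP in the gas phase, in electronic energy, above the separated molecules. The first single point gives a 27.2 kcal/mol barrier at M06-2X/6-31G(d)//B3LYP-D3(BJ)/def2-SVP in the gas phase, in electronic energy, above the separated molecules. The second comes to a 27.7 kcal/mol barrier at M06-2X/6-311+G(d,p)//B3LYP-D3(BJ)/def2-SVP in the gas phase, in electronic energy, above the separated molecules. Third stands a 30.0 kcal/mol barrier at M06-2X/def2-TZVP//B3LYP-D3(BJ)/def2-SVP in the gas phase, in electronic energy, above the separated molecules. The final single point yields a 23.0 kcal/mol barrier at ωB97X-D/6-311+G(d,p)//B3LYP-D3(BJ)/def2-SVP in the gas phase, in electronic energy, above the separated molecules.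

Now the reaction energies, in the same order of levels. The optimisation has a -48.1 kcal/mol reaction energy at B3LYP-D3(BJ)/def2-SVP in the gas phase, in electronic energy, between the separate, relaxed molecules of the two sides. The first single point has a -54.5 kcal/mol reaction energy at M06-2X/6-31G(d)//B3LYP-D3(BJ)/def2-SVP in the gas phase, in electronic energy, between the separate, relaxed molecules of the two sides. Next comes a -55.3 kcal/mol reaction energy at M06-2X/6-311+G(d,p)//B3LYP-D3(BJ)/def2-SVP in the gas phase, in electronic energy, between the separate, relaxed molecules of the two sides. Then there is a -53.7 kcal/mol reaction energy at M06-2X/def2-TZVP//B3LYP-D3(BJ)/def2-SVP in the gas phase, in electronic energy, between the separate, relaxed molecules of the two sides. The final entry is a -52.5 kcal/mol reaction energy at ωB97X-D/6-311+G(d,p)//B3LYP-D3(BJ)/def2-SVP in the gas phase, in electronic energy, between the separate, relaxed molecules of the two sides.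

What separates each single-point barrier from that of the optimisation? Taking the levels in the same order, from B3LYP-D3(BJ)/def2-SVP to M06-2X/6-31G(d)//B3LYP-D3(BJ)/def2-SVP the barrier, counted from the separated molecules, rises by 13.5 kcal/mol; both barriers are in electronic energy in the gas phase. Next, from B3LYP-D3(BJ)/def2-SVP to M06-2X/6-311+G(d,p)//B3LYP-D3(BJ)/def2-SVP the barrier, counted from the separated molecules, rises by 14.0 kcal/mol; both barriers are in electronic energy in the gas phase. Third, from B3LYP-D3(BJ)/def2-SVP to M06-2X/def2-TZVP//B3LYP-D3(BJ)/def2-SVP the barrier, counted from the separated molecules, rises by 16.3 kcal/mol; both barriers are in electronic energy in the gas phase. Finally, from B3LYP-D3(BJ)/def2-SVP to ωB97X-D/6-311+G(d,p)//B3LYP-D3(BJ)/def2-SVP the barrier, counted from the separated molecules, rises by 9.3 kcal/mol; both barriers are in electronic energy in the gas phase. Outside that comparison, ωB97M-V/def2-TZVP, which benchmarks usually find more accurate, gives this step a barrier of 26.3 kcal/mol on the same geometries. ωB97M-V/def2-TZVP also gives this step a reaction energy of -50.0 kcal/mol, though there it is not clearly the better level.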